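In the reaction as drawn, `C[S@@:7]([CH2:5][CH3:9])=[N:8]S(=O)(=O)c1cccc(C(F)(F)F)c1>>[CH2:9]=[CH2:5].C[S:7][NH:8]S(=O)(=O)c1cccc(C(F)(F)F)c1`, sulfur S7 carries a methyl group and an ethyl group, and it is doubly bonded to N8. The ethyl group is attached through C5, and its end carbon C9 holds H9. N8 bears a sulfonyl group, whose aryl ring has a trifluoromethyl group. Comparing the two sides, the H9-C9 and C5-S7 bonds break, the H9-N8 bond forms, and C9-C5 rises to a double bond. As drawn, from left to right, this step is a syn elimination of a sulfilimine over five centres, the nitrogen taking the beta hydrogen, giving an alkene and a sulfenamide.

The forecaster reasoned that the sulfonyl group should make N8 a weaker base. It reasoned that the unactivated primary hydrogen on C9 would make the hydrogen transfer the hard part. The forecaster judged that N8 should still accept hydrogen better than the oxygen of a sulfoxide would. It expected a barrier a little lower than for the sulfoxide case. For the overall energy, the forecaster argued that splitting one molecule into two would give no help on the electronic surface. It reasoned that the new pi bond and the H9-N8 bond would not repay the lost C5-S7 and H9-C9 bonds. The forecaster thought that turning the weak, polar sulfur-nitrogen bond into an ordinary single bond should offset part of that cost. The step should still lie uphill.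

For what follows, barriers are counted from the minimum at the reactant end of the path; unless something else is named they are given in electronic energy, in the gas phase, at ωB97M-V/def2-TZVP//B3LYP-D3(BJ)/def2-SVP. The calculation gives this step a barrier of 34.6 kcal/mol in electronic energy above the minimum at the reactant end of the path at ωB97M-V/def2-TZVP//B3LYP-D3(BJ)/def2-SVP in the gas phase. On the height of the saddle point, the blind forecast of 28.0 kcal/mol for the barrier in electronic energy above the minimum at the reactant end of the path at ωB97M-V/def2-TZVP//B3LYP-D3(BJ)/def2-SVP in the gas phase was 6.6 kcal/mol too low.

The same structures can be scored by other methods. The barrier in electronic energy above the minimum at the reactant end of the path in the gas phase, always with the saddle point and the minima on both sides as optimised at B3LYP-D3(BJ)/def2-SVP, comes to 22.4 kcal/mol at B3LYP-D3(BJ)/def2-SVP, 28.2 kcal/mol at B3LYP-D3(BJ)/def2-TZVP, 28.4 kcal/mol at M06-2X/6-311+G(d,p), 30.9 kcal/mol at PBE0-D3(BJ)/def2-TZVP and 34.6 kcal/mol at ωB97M-V/def2-TZVP. The reference for the shifts below is the level that supplied the geometries. For the same functional, going from B3LYP-D3(BJ)/def2-SVP to B3LYP-D3(BJ)/def2-TZVP//B3LYP-D3(BJ)/def2-SVP, in electronic energy in the gas phase, raises the barrier, counted from the minimum at the reactant end of the path, by 5.8 kcal/mol. With a change of functional and basis set, going from B3LYP-D3(BJ)/def2-SVP to M06-2X/6-311+G(d,p)//B3LYP-D3(BJ)/def2-SVP, in electronic energy in the gas phase, raises the barrier, counted from the minimum at the reactant end of the path, by 6.0 kcal/mol. Likewise, going from B3LYP-D3(BJ)/def2-SVP to PBE0-D3(BJ)/def2-TZVP//B3LYP-D3(BJ)/def2-SVP, in electronic energy in the gas phase, raises the barrier, counted from the minimum at the reactant end of the path, by 8.5 kcal/mol.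

The medium is the last thing varied. For acetonitrile, going from the gas phase to a conductor-like polarizable continuum model of acetonitrile at B3LYP-D3(BJ)/def2-SVP, in electronic energy, raises the barrier, counted from the minimum at the reactant end of the path, by 4.6 kcal/mol, and going from the gas phase to the SMD (solvation model based on density) continuum model of acetonitrile at B3LYP-D3(BJ)/def2-SVP, in electronic energy, raises the barrier, counted from the minimum at the reactant end of the path, by 4.1 kcal/mol. For toluene, going from the gas phase to a conductor-like polarizable continuum model of toluene at B3LYP-D3(BJ)/def2-SVP, in electronic energy, raises the barrier, counted from the minimum at the reactant end of the path, by 2.4 kcal/mol, and going from the gas phase to the SMD (solvation model based on density) continuum model of toluene at B3LYP-D3(BJ)/def2-SVP, in electronic energy, raises the barrier, counted from the minimum at the reactant end of the path, by 1.6 kcal/mol.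

The step leads to two products. The path ends with a reaction energy of 2.2 kcal/mol in electronic energy between the minima at the two ends of the path at ωB97M-V/def2-TZVP//B3LYP-D3(BJ)/def2-SVP in the gas phase. A second value is a reaction energy of -5.3 kcal/mol in electronic energy between the minima at the two ends of the path at B3LYP-D3(BJ)/def2-SVP in the gas phase. The blind forecast of 10.0 kcal/mol for the reaction energy in electronic energy between the minima at the two ends of the path at ωB97M-V/def2-TZVP//B3LYP-D3(BJ)/def2-SVP in the gas phase was 7.8 kcal/mol too high.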